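`[H]/[N:5]=[CH:4]/C(=C)O[C:3](=C)[CH:8]=O`

Which bonds have to be made and broken among C3, C4, N5 and C8 in `[H]/[N:5]=[CH:4]/C(=C)O[C:3](=C)[CH:8]=O>>C=C1O[C:3](=C)[CH:4]1[NH:5][CH:8]=O`? A carbon-carbon bond forms, a carbon-nitrogen bond forms, a carbon-carbon bond breaks and a carbon-nitrogen double bond becomes a single bond: this pattern the step shares with the other members of its class, steps that start from one molecule, all from a public data set, all recomputed at one level. Membership goes by the changing bonds and by which of them share an atom, not by what else the molecule bears; the largest member has 10 non-hydrogen atoms.

What is the starting molecule? It is an open chain with one ether oxygen in it. That oxygen is joined to an unlabelled carbon and to C3. The unlabelled carbon carries a methylene end by a double bond and is joined to C4. C4 bears one hydrogen and is doubly bonded to N5, which bears one hydrogen: this is an imine group. C3 also carries a methylene end by a double bond and is joined to C8, the carbon of an aldehyde group.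

Which atoms change partners? C3 and C8 are bonded in the reactant, and C3-C8 breaks. C8-N5 forms between the aldehyde carbon and the imine nitrogen. C3-C4 forms between C3 and the imine carbon. C4-N5 drops to a single bond. At the saddle point C3, C4, N5 and C8 form a ring of four atoms.

What is new in the product? C3-C4 closes a four-membered ring of C3, C4, the ether oxygen and the unlabelled carbon. C4 now bears a formamide group through N5, and N5 bears its hydrogen and C8.

In this class one molecule passes through the saddle point; its barriers here are measured from the minimum at the reactant end of the path, at B3LYP-D3(BJ)/def2-SVP, gas phase, on that level's own geometries and harmonic frequencies. The energy that vibrations keep at absolute zero, the zero-point energy, differs between starting point and saddle point: that difference is added to the electronic barrier. This step has an electronic barrier of 65.7 kcal/mol; with zero-point energy it stands at 64.5 kcal/mol: a correction of -1.2 kcal/mol. 99 steps counted for the class: a median correction of -2.4 kcal/mol, four in five between -3.3 kcal/mol and -1.5 kcal/mol; this step's correction lies over that range. With only the electronic barrier of a further step in hand: take off 2.4 kcal/mol, keep 0.9 kcal/mol as margin; at least four of five counted steps lay inside. 65.7 kcal/mol less 2.4 kcal/mol leaves 63.3 kcal/mol; computed: 64.5 kcal/mol; the gap, 1.2 kcal/mol, lies outside the margin.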